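On the alkene `C/[CH:9]=[CH:6]/Cl`, the doubly bonded carbons C9 and C6 each bear one hydrogen; C9 also bears a methyl group, and C6 bears a chlorine atom. The peracid `C[C:10](=[O:8])[O:1][OH:5]` holds a chain of reacting atoms: the carbonyl carbon C10, which bears a methyl group of its own and the doubly bonded oxygen O8, is singly bonded to O1; O1 is singly bonded to O5; and O5 bears the hydrogen H5. The products as drawn are `C[C@H:9]1[C@H:6](Cl)[O:5]1` and `C[C:10]([OH:8])=[O:1]`. As drawn, from left to right, this step is an epoxidation of an alkene by a peracid (the Prilezhaev reaction).

Three bonds form and two break in this step, and three further bonds change their order. The oxygen transferred to the alkene is O5, the end of the peroxide link that bears the hydrogen. C9-O5 and C6-O5 are new bonds, one from each alkene carbon to that same oxygen. O5-O1 breaks, which separates O5 from the peracid and leaves O1 bonded to C10 alone. O5-H5 breaks too, and H5 is transferred to the carbonyl oxygen, where H5-O8 is a new bond. C9-C6 drops to a single bond. Within the peracid fragment, C10-O8 drops to a single bond, and O1-C10 rises to a double bond. The bonds to the two methyl groups and to the chlorine atom stand on neither side of this account.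

New in the epoxide is a three-membered ring of C9, C6 and O5, in which C9 bears the methyl group and a hydrogen, and C6 bears the chlorine atom and a hydrogen. Both ring carbons are stereocentres as drawn.

B3LYP-D3(BJ)/def2-SVP for energies, geometries and harmonic frequencies alike, ideal gases at 298.15 K and 1 atm each; in this class two molecules meet at the saddle point, and barriers count from the separated molecules. A Gibbs free energy of activation adds to the electronic barrier the changes in zero-point energy, thermal enthalpy and, times minus the temperature, entropy. The barrier goes from 14.2 kcal/mol in electronic energy to 24.4 kcal/mol in free energy: by +10.2 kcal/mol. Two molecules become one unit at the saddle point, so free motion turns into vibration: the entropy term alone comes to +10.5 kcal/mol. Four in five of 177 counted reactions of the class show a correction from +10.2 kcal/mol to +11.8 kcal/mol, median +10.8 kcal/mol; here it lies at the lower end of that range. What to try on a further reaction of the class: add 10.8 kcal/mol, allow a margin of 1.0 kcal/mol; at least four cases in five stayed inside that. This reaction's own sum, 25.0 kcal/mol, misses the computed 24.4 kcal/mol by 0.6 kcal/mol: inside the margin.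

How often such an estimate holds was counted on some computed cases of the class; for further cases it may hold less often.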